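How high is the barrier for the step `CC(=C1OC(N(C1=O)c1[c:9]c(OC[CH:2]=[CH2:1])c(Cl)cc1F)=O)C>>C1(=O)OC(C(N1c1c(F)cc(Cl)c2[c:9]1[CH2:1][CH:2]CO2)=O)=C(C)C`, and how long is the new bond at its transition state?

Look first at the groups around the reacting atoms. C9 is the benzene ring carbon that bears the unpaired electron. On one side it has the ring carbon carrying the nitrogen of the five-membered ring, and on the other the ring carbon carrying the allyl ether oxygen. C1 is the terminal methylene of the allyl group. C2 is the inner alkene carbon, joined to the methylene next to that oxygen. Comparing the two sides, C1-C9 forms and C1-C2 becomes a single bond, which leaves the unpaired electron on C2.

What happens here is a closure of a six-membered ring by an aryl radical on an allyl group.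

The forecaster reasoned that an aryl radical should be highly reactive and add to an alkene easily. It reasoned that the short tether would make this closure harder, because the chain would have to bend for C1 to reach the radical lobe. The forecaster expected a further cost in free energy from freezing the rotations of the allyl chain. The forecaster judged the step strongly exothermic, so the transition state should be early and the forming bond should be long there.

Now take the geometry of the new bond. The calculation shows C1-C9 measuring 2.36 Å at the saddle. The forecast of 2.32 Å for C1-C9 came out 0.04 Å too short. The closed ring shows C1-C9 of length 1.51 Å in the path's last minimum. The alkene side shows C1-C2 of length 1.32 Å at the start of the path, C1-C2 measuring 1.34 Å in the transition structure and C1-C2 measuring 1.48 Å at the path's product end.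

Now for the height of the barrier: the measure is gas-phase free energy (298 K and 1 atm, Grimme's treatment of low modes), from the starting minimum. The coordinates and energies stem from a neural network potential, OrbMol v2. The step has a 3.6 kcal/mol barrier. The blind forecast of 9.0 kcal/mol for the barrier lay 5.4 kcal/mol too high. And where does the step end? The calculation shows a -40.6 kcal/mol reaction energy from start to end of the path. A single starting conformer lies behind the barrier. The potential was trained to match ωB97M-V with def2-TZVPD.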